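`[CH:2]#[N+:9][CH2-:5].FC(F)(F)[C:7]#[N:1]`

The bonds that have to be made are C2-C7 and C5-N1, in the reaction `[CH:2]#[N+:9][CH2-:5].FC(F)(F)[C:7]#[N:1]>>FC(F)(F)[C:7]1=[N:1][CH2:5][N:9]=[CH:2]1`. The step drawn here, read from left to right, is a 1,3-dipolar cycloaddition of a nitrile ylide to a nitrile. Every atom pair linked on the left stays linked on the right; the drawing has two bonds that form and none that break. One reactant, `[CH:2]#[N+:9][CH2-:5]`, is a chain of three heavy atoms: C2 carries one hydrogen and is triply bonded to N9, N9 bears the positive formal charge, and C5, a methylene end, bears the negative formal charge. The two ends of this chain, C2 and C5, are the atoms that take up the new bonds. The other reactant, `FC(F)(F)[C:7]#[N:1]`, has the trifluoromethyl group on C7, and C7 is triply bonded to N1. In the product, `FC(F)(F)[C:7]1=[N:1][CH2:5][N:9]=[CH:2]1`, C7 is doubly bonded to N1 and C2 is doubly bonded to N9, C7 still carries the trifluoromethyl group, and C5 is a methylene group between N1 and N9. C7-N1 is thus drawn triple on the left and double on the right. The ring of `FC(F)(F)[C:7]1=[N:1][CH2:5][N:9]=[CH:2]1` has five members. Read along the ring, the atoms run C7, N1, C5, N9, C2 and back to C7.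

Several things are open: where on the path the transition state stands, how high it is, how far the bond changes have come there, and how much energy lies between the two ends of the path. Unless something else is named, an energy here is an electronic energy at B3LYP-D3(BJ)/def2-SVP in the gas phase, and a barrier is counted from the complex of the two partners. Bond orders are Wiberg bond orders in the IAO basis and charges are IAO charges. The atoms to look at are C2 with C7 and C5 with N1: at 1% of the stretch of the path in which the bonds change the electronic energy at B3LYP-D3(BJ)/def2-SVP in the gas phase is 1.1 kcal/mol above the complex of the two partners, with C2-C7 at 2.53 Å (bond order 0.11), C5-N1 at 2.82 Å (0.06). Along the path the bonds change in one stage. Where does the transition state lie? The transition state lies at 24% of the stretch of the path in which the bonds change. How high is it? The calculation puts it at a barrier of 2.6 kcal/mol in electronic energy above the complex of the two partners at B3LYP-D3(BJ)/def2-SVP in the gas phase. Beside this stands a barrier of 4.1 kcal/mol in electronic energy above the complex of the two partners at ωB97M-V/def2-TZVP//B3LYP-D3(BJ)/def2-SVP in the gas phase. How far have the bond changes come at this transition state? Judged by how far the bond changes have come at the transition state, 18% on average (under 40% early, over 60% late), the transition state is early; the per cent of the stretch says where it lies on the way, which is another measure. Then look again at C2 with C7 and at C5 with N1: at 49% of the stretch of the path in which the bonds change the electronic energy at B3LYP-D3(BJ)/def2-SVP in the gas phase is 5.7 kcal/mol below the complex of the two partners, with C2-C7 at 1.81 Å (bond order 0.68), C5-N1 at 2.39 Å (0.44). The point at 49% of that stretch is not the path's end: its energy stands 58.6 kcal/mol above the minimum at the product end of the path. The computed step has a reaction energy of -64.3 kcal/mol in electronic energy between the minima at the two ends of the path at B3LYP-D3(BJ)/def2-SVP in the gas phase.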